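`C[n:1]1[n:4][n:3][c:7](-c2ccc(-c3ncco3)cc2)[n:9]1`

Notes to self on what "the barrier" means, tetrazole case.

The ring has five atoms: N1, N4, N3, C7, N9. N1 carries the methyl group. C7 carries a phenyl ring, and that phenyl ring has an oxazole ring para to C7. N9 sits between C7 and N1 and has no substituent. N4 and N3 have none either, and they are bonded to each other. The whole step as drawn: `C[n:1]1[n:4][n:3][c:7](-c2ccc(-c3ncco3)cc2)[n:9]1>>C[N-:1][N+:9]#[C:7]c1ccc(-c2ncco2)cc1.[N:4]#[N:3]`.

Reading across the arrow: C7-N3 breaks, N1-N4 breaks, and the pair N4 and N3 leaves the ring as dinitrogen, where N4-N3 is drawn as a triple bond. The other product is an open chain running from the methyl group through N1 and N9 to C7 and on to the phenyl ring. In that chain N1 has a negative formal charge, N9 a positive one, and C7-N9 is drawn as a triple bond. One molecule stands on the left, two on the right.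

The step drawn here, read from left to right, is a loss of dinitrogen from a 2,5-disubstituted tetrazole to a nitrile imine.

How high is the saddle point above the tetrazole? Which number do I actually mean when I write that height down? How far apart do the kinds of energy place it? And where do the products end up?

I need a convention before any of that. What follows is electronic energy at ωB97M-V/def2-TZVP on geometries from B3LYP-D3(BJ)/def2-SVP in the gas phase wherever nothing else is named, with each barrier counted from the reactant at its lowest located minimum.

Bare electronic energy is the starting kind. For this step the calculation gives a barrier of 52.1 kcal/mol in electronic energy above the reactant at its lowest located minimum at ωB97M-V/def2-TZVP//B3LYP-D3(BJ)/def2-SVP in the gas phase.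

Where does the saddle point land once the vibrations enter? With the zero-point term, the step carries a barrier of 48.2 kcal/mol in electronic energy with zero-point energy above the reactant at its lowest located minimum at ωB97M-V/def2-TZVP//B3LYP-D3(BJ)/def2-SVP in the gas phase. Seen as a shift, going from electronic energy to electronic energy with zero-point energy at B3LYP-D3(BJ)/def2-SVP in the gas phase lowers the barrier, counted from the reactant at its lowest located minimum, by 3.9 kcal/mol.

Next come the thermal terms. The enthalpy of activation is the enthalpy of the saddle point minus the enthalpy of the reactant, the heat taken up per mole on reaching the saddle point at constant pressure. In enthalpy the step shows a barrier of 48.9 kcal/mol in enthalpy above the reactant at its lowest located minimum at ωB97M-V/def2-TZVP//B3LYP-D3(BJ)/def2-SVP in the gas phase. Seen as a shift, going from electronic energy to enthalpy at B3LYP-D3(BJ)/def2-SVP in the gas phase lowers the barrier, counted from the reactant at its lowest located minimum, by 3.2 kcal/mol.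

Free energy next: what goes in my notes for it? The harmonic treatment yields a barrier of 47.0 kcal/mol in free energy (harmonic, 1 atm) above the reactant at its lowest located minimum at ωB97M-V/def2-TZVP//B3LYP-D3(BJ)/def2-SVP in the gas phase.

The low modes are the next switch. How does the number respond when they are handled after Grimme? That treatment yields a barrier of 47.4 kcal/mol in free energy (low modes after Grimme, 1 atm) above the reactant at its lowest located minimum at ωB97M-V/def2-TZVP//B3LYP-D3(BJ)/def2-SVP in the gas phase.

The standard state is the last switch on my list. Referred to a concentration, the harmonic route arrives at a barrier of 47.0 kcal/mol in free energy (harmonic, 1 M) above the reactant at its lowest located minimum at ωB97M-V/def2-TZVP//B3LYP-D3(BJ)/def2-SVP in the gas phase. The Grimme route arrives at a barrier of 47.4 kcal/mol in free energy (low modes after Grimme, 1 M) above the reactant at its lowest located minimum at ωB97M-V/def2-TZVP//B3LYP-D3(BJ)/def2-SVP in the gas phase.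

Where does the step lead?

The path has a reaction energy in electronic energy between the minima at the two ends of the path at ωB97M-V/def2-TZVP//B3LYP-D3(BJ)/def2-SVP in the gas phase that comes to 28.3 kcal/mol.

It also has a reaction energy in electronic energy between the minima at the two ends of the path at B3LYP-D3(BJ)/def2-SVP in the gas phase that comes to 25.2 kcal/mol.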